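In `[CH:5]#[N+:6][NH-:3].C/[N:7]=[CH:8]/c1cccc(OC(F)(F)F)c1>>C[N:7]1[CH:5]=[N:6][NH:3][C@H:8]1c1cccc(OC(F)(F)F)c1`, C5 of the three-atom partner carries a single hydrogen and is bonded to N6, which bears the formal positive charge; N3, at the other end, carries one hydrogen and the formal negative charge. In the second partner, N7 bears a methyl group and is double-bonded to C8, which carries a hydrogen and a benzene ring with a trifluoromethoxy group in the meta position. The drawing asks for two new bonds: C5-N7 forms and N3-C8 forms. N7-C8 drops to a single bond, and C5-N6 drops from a triple to a double bond. The product is a five-membered ring of C5, N6, N3, C8 and N7, with the methyl group on N7 and the aryl ring on C8.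

The step drawn here, read from left to right, is a 1,3-dipolar cycloaddition of a nitrile imine to an imine.

At the saddle point the reacting atoms form a ring of five atoms. That saddle point and the minima on both sides were optimised at B3LYP-D3(BJ)/def2-SVP in gas phase; B3LYP/def2-SVP, M06-2X/6-311+G(d,p) and M06-2X/def2-TZVP are single points on those structures. What does going from the geometry's own level to each of the others do to the barrier? What does the dispersion term contribute? And how high is the barrier at each level?

Energies are given in electronic energy at B3LYP-D3(BJ)/def2-SVP in the gas phase and a barrier is counted from the complex of the two partners, unless something else is named. The account begins with the dispersion term: at B3LYP-D3(BJ)/def2-SVP, in electronic energy, the D3(BJ) dispersion term lowers the barrier, counted from the complex of the two partners, by 1.7 kcal/mol. Two further levels share one functional and differ in basis set. For the first of them, from B3LYP-D3(BJ)/def2-SVP to M06-2X/6-311+G(d,p)//B3LYP-D3(BJ)/def2-SVP the barrier, counted from the complex of the two partners, rises by 1.1 kcal/mol; both barriers are in electronic energy in the gas phase. For the second, from B3LYP-D3(BJ)/def2-SVP to M06-2X/def2-TZVP//B3LYP-D3(BJ)/def2-SVP the barrier, counted from the complex of the two partners, rises by 2.0 kcal/mol; both barriers are in electronic energy in the gas phase.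

Those are shifts; what are the barriers themselves? In the calculation, one set of structures, the saddle point and the minima on both sides as optimised at B3LYP-D3(BJ)/def2-SVP, gives a barrier in electronic energy above the complex of the two partners in the gas phase of 10.8 kcal/mol at B3LYP-D3(BJ)/def2-SVP, 12.5 kcal/mol at B3LYP/def2-SVP, 11.9 kcal/mol at M06-2X/6-311+G(d,p) and 12.8 kcal/mol at M06-2X/def2-TZVP.

The energy between the two ends of the path is still open. At the product end both new bonds are in place and N7-C8 is a single bond. The calculation gives a reaction energy that comes to -48.0 kcal/mol between the minima at the two ends of the path, in electronic energy at B3LYP-D3(BJ)/def2-SVP in the gas phase. Next stands a reaction energy that comes to -47.5 kcal/mol between the minima at the two ends of the path, in electronic energy at B3LYP/def2-SVP//B3LYP-D3(BJ)/def2-SVP in the gas phase. The first of the two further levels yields a reaction energy that comes to -53.7 kcal/mol between the minima at the two ends of the path, in electronic energy at M06-2X/6-311+G(d,p)//B3LYP-D3(BJ)/def2-SVP in the gas phase. The series closes with a reaction energy that comes to -52.7 kcal/mol between the minima at the two ends of the path, in electronic energy at M06-2X/def2-TZVP//B3LYP-D3(BJ)/def2-SVP in the gas phase.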